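I read the drawing before anything else. The reactant is `C#C[N+:6](C)([O-:7])[CH3:4]`. N6 carries four groups: an ethynyl group, two methyl groups and O7. N6 is drawn with a positive formal charge, O7 with a negative one. C4 is the carbon of one of the two methyl groups. The product is `C#C[N:6](C)[O:7][CH3:4]`. There N6 keeps the ethynyl group and one methyl group, both formal charges are gone, and C4 sits on O7.

I list the bonds. C4-N6 breaks. C4-O7 forms. The bond between N6 and O7 is drawn single on both sides, so C4, N6 and O7 make a ring of three atoms at the saddle point. One molecule on each side. That is the whole bookkeeping.

Now, what would one guess without numbers? The forecaster pictured the methyl carbon bridging nitrogen and oxygen at once, held weakly by both. It reasoned that the short nitrogen-oxygen bond should force an acute angle on what would otherwise be a backside displacement. The forecaster thought this constraint should make the step costly. It thought the ethynyl group could take up some of the lone-pair density developing on nitrogen, and it expected that help to leave the nature of the shift unchanged. For the distances, the forecaster reasoned that the carbon-nitrogen bond begins long and polar while the carbon-oxygen bond finishes shorter, so it expected the breaking bond to be the longer of the two at the transition state. It also expected the breaking bond to be further along in bond order than the forming one.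

I go to the geometry. The calculation gives lengths of 1.94 Å for C4-O7 and 1.84 Å for C4-N6 at the transition state. For the forming bond, the forecast of 1.95 Å for C4-O7 came out 0.01 Å too long, which counts as a hit. For the breaking bond, the forecast of 2.05 Å for C4-N6 came out 0.21 Å too long.

Next question: how far has each bond come? I need a definition for that: by bond order is meant the Wiberg bond order in the IAO basis, by charge the IAO charge, at B3LYP-D3(BJ)/def2-SVP on the data set's geometries. The calculation gives a bond order of 0.39 for C4-O7 at the transition state and a bond order of 0.46 for C4-N6. As shares of the change: C4-O7 stands at 36% of its change in bond order, and C4-N6 stands at 50% of its change in bond order. The blind forecast that C4-N6 would be further along than C4-O7 at the transition state has the numbers leaning in its favour: they put C4-N6 ahead, though not by enough on every measure for a firm call. On the mean of the two: the two forming and breaking bonds have made 43% of their change in bond order on average at the transition state. On where that places the transition state: the saddle point is central.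

I also want to know where the charge sits in the three-membered ring. The calculation puts a charge of -0.55 e on O7 at the transition state, a charge of 0.07 e on N6 and a charge of -0.15 e on C4.

Only now the energies. A convention comes with them: unless something else is named, an energy here is an electronic energy at B3LYP-D3/TZVP in the gas phase, and a barrier is counted from the reactant as the data set optimised it on its own. The energies are the RGD1 data set's own, at B3LYP-D3/TZVP; the set assigned the saddle point to this reaction with a trained classifier and reports no path followed from it at a DFT level; bond orders and charges are ours, at B3LYP-D3(BJ)/def2-SVP on the data set's geometries. How high is the climb? The calculation gives a 49.0 kcal/mol barrier in electronic energy at B3LYP-D3/TZVP in the gas phase (above the reactant as the data set optimised it on its own). On that number, the blind forecast of 42.0 kcal/mol for the barrier in electronic energy at B3LYP-D3/TZVP in the gas phase (above the reactant as the data set optimised it on its own) came out 7.0 kcal/mol too low. How do the two sides compare? The calculation gives a reaction energy of -24.5 kcal/mol in electronic energy at B3LYP-D3/TZVP in the gas phase (between the molecules of the two sides, each as the data set optimised it on its own). For the way back, the calculation gives a reverse barrier of 73.5 kcal/mol in electronic energy at B3LYP-D3/TZVP in the gas phase (above the product as the data set optimised it on its own).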